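`C[C:1](=O)[O:2]/[CH:8]=[N:3]/c1ccccc1>>C[C:1](=O)[N:3](c1ccccc1)[CH:8]=[O:2]`

`C[C:1](=O)[O:2]/[CH:8]=[N:3]/C1CCCC1>>C[C:1](=O)[N:3](C1CCCC1)[CH:8]=[O:2]`

The two reactions shown share their class: either one, taken from left to right as drawn, is a Mumm rearrangement.

Same in both reactions: the labelled core of four atoms, C1, O2, C8 and N3. On the left-hand side stands one molecule. An acetyl unit is attached through its carbonyl carbon C1 to O2, O2 is attached to C8, C8 carries one hydrogen and a double bond to N3, and N3 carries the varied group. The right-hand side is also one molecule, with the same atoms rearranged: N3 now has three substituents, namely the acetyl unit through C1, a formyl unit through C8, and the varied group. Bond changes, for both reactions: N3-C1 is the new bond on the right-hand side, and O2-C1 is gone. C8-O2 rises to a double bond, and C8-N3 drops to a single bond. The one changed group is the ring on N3: a phenyl ring in the phenyl member, a cyclopentyl ring in the cyclopentyl member. On each side of each reaction, that ring is attached through one ring carbon directly to N3, an atom whose bonds change, and its remaining ring atoms lie further off.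

The four reaction energies are electronic energies, computed for the gas phase; reaction energies are ranked with their signs, the more negative being the lower, and not ranked at 1.0 kcal/mol or less apart; the structures of reactants and products were optimised once, at B3LYP-D3(BJ)/def2-SVP, and both levels use them; either member's reaction energy is a difference between the reactant and the product, each at its lowest located minimum: right-hand side less left-hand side.

At M06-2X/def2-TZVP the reaction energy of the phenyl member is -15.0 kcal/mol and that of the cyclopentyl member -13.8 kcal/mol: a difference of 1.2 kcal/mol, and the phenyl member lies lower.

Taken at ωB97M-V/def2-TZVP, the reaction energy is -16.4 kcal/mol in the phenyl member's case and -14.1 kcal/mol in the cyclopentyl member's, so that the phenyl member lies 2.3 kcal/mol lower.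

The difference, the cyclopentyl member's reaction energy less the phenyl member's, is what a formal exchange would cost or give: the cyclopentyl member's reaction forwards together with the phenyl member's backwards.

The step from M06-2X/def2-TZVP to ωB97M-V/def2-TZVP changes the reaction energy of the phenyl member by -1.4 kcal/mol and that of the cyclopentyl member by -0.3 kcal/mol; the difference was +1.2 kcal/mol and becomes +2.3 kcal/mol: a change of 1.1 kcal/mol.

For 141 counted pairs from 117 reactions of the class, the median sizes are 0.3 kcal/mol for the shift of a reaction energy and 0.2 kcal/mol for the change of a difference; in eight pairs out of ten the change stays at 0.9 kcal/mol or less; a lower member is named at M06-2X/def2-TZVP in 108 pairs; at ωB97M-V/def2-TZVP that member stays lower in 105, gives way in none, and the call is too close in 3; the pairs counted for the class include this pair.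

In the case of one more pair from this class, no correction is applied: the difference at M06-2X/def2-TZVP is taken over at ωB97M-V/def2-TZVP, and eight times out of ten that misses by 0.9 kcal/mol or less; the ranking is kept in 105 of 108 ranked pairs; single reaction energies are shifted more, but less than twice as much: 0.3 kcal/mol against 0.2 kcal/mol in the median; agreement between the two settings is counted; the accuracy of either level is a separate matter.

This pair: a change of 1.1 kcal/mol in the difference, outside the 0.9 kcal/mol that covers eight pairs in ten; at M06-2X/def2-TZVP as at ωB97M-V/def2-TZVP, the lower reaction energy belongs to the phenyl member.

How often such an estimate holds was counted on some computed cases of the class; for further cases it may hold less often.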